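`C[Si:7](C)(C)[C@@H:8]1[CH:5]=[CH:6][CH:3]=[C:4]1c1ccco1>>C[Si:7](C)(C)[C@:4]1(c2ccco2)[CH:8]=[CH:5][CH:6]=[CH:3]1`

`CC(=O)[C:4]1=[CH:3][CH:6]=[CH:5][C@H:8]1[Si:7](C)(C)C>>CC(=O)[C@:4]1([Si:7](C)(C)C)[CH:3]=[CH:6][CH:5]=[CH:8]1`

Read from left to right, both reactions drawn here are of one class: each is a [1,5]-sigmatropic shift of a silyl group around a cyclopentadiene ring.

The single change between the two structures is the group on C4: a 2-furyl group in the 2-furyl member, an acetyl group in the acetyl member. The 2-furyl group is a furan ring joined to C4 through the ring carbon next to its oxygen; the acetyl group is joined to C4 through its carbonyl carbon. The rest of the drawing is common to both. Each reactant has a ring of five carbons, C8, C5, C6, C3 and C4, with double bonds at C4-C3 and C6-C5. C8 is the saturated ring carbon, and it carries one hydrogen and a trimethylsilyl group, attached through Si7. In both members one bond forms, Si7-C4, and one breaks, Si7-C8. The changed group therefore sits on the atom that takes up the silicon, right next to the atom that gives it away. In the ring, C8-C5 rises to a double bond, as does C3-C6; C4-C3 drops to a single bond, as does C6-C5. Each product is a cyclopentadiene in which C4 is the saturated ring carbon, bearing the trimethylsilyl group and the changed group side by side on one atom, while C8 keeps its hydrogen.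

The geometries come from the gas phase for both media; the zero of both barriers is the reactant at its lowest located minimum; a gap is called only where it is larger than 1.0 kcal/mol; every barrier below is an electronic energy at B3LYP-D3(BJ)/def2-SVP.

The barriers in the gas phase are 17.4 kcal/mol for the 2-furyl member and 15.6 kcal/mol for the acetyl member: the acetyl member has the lower barrier, by 1.8 kcal/mol.

The 2-furyl member's barrier stands at 17.4 kcal/mol and the acetyl member's at 15.4 kcal/mol in a conductor-like polarizable continuum model of acetonitrile; between the two lies a gap of 2.0 kcal/mol, the acetyl member being the lower.

From the gas phase to the conductor-like model of acetonitrile the 2-furyl member's barrier moves by 0.0 kcal/mol and the acetyl member's by -0.2 kcal/mol; the acetyl member's barrier less the 2-furyl member's makes a gap of -1.8 kcal/mol before the change and of -2.0 kcal/mol after, a move of 0.2 kcal/mol.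

Over 132 counted pairs, made of 107 reactions of this class, a gap moves by 0.2 kcal/mol in the median where a barrier moves by 0.1 kcal/mol (sizes alone), and by 0.5 kcal/mol or less in eight pairs of ten; 98 of the pairs have a gap that is called in the gas phase: in the conductor-like model of acetonitrile the order is kept in 95 of these, turned round in none and too close to call in 3; this pair is among those counted.

Should a further pair of this class come up, the gap in the gas phase carries over to the conductor-like model of acetonitrile as it is, within 0.5 kcal/mol in eight cases of ten; a single barrier moves no further here than a gap: 0.1 kcal/mol in the median against 0.2 kcal/mol; what is counted is what the change of medium does to a pair's gap, not the error of the continuum model.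

This pair's gap moves by 0.2 kcal/mol, within the allowance of 0.5 kcal/mol; the acetyl member has the lower barrier in the gas phase and in the conductor-like model of acetonitrile alike: the order holds.

How often such an estimate holds was counted on some computed cases of the class; for further cases it may hold less often.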